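`F/[CH:4]=[CH:6]/[CH:8]=[CH2:1].C[C:5](C)=[CH:9]C(=O)C(F)(F)F`

All right, let us start with the groups on the reacting atoms. Fluorine sits on C4, at one end of the four-carbon chain, and C1 at the other end is a methylene. In the partner, two methyl groups sit on C5, and the trifluoroacetyl group sits on its neighbour C9.

Here is the step as drawn: `F/[CH:4]=[CH:6]/[CH:8]=[CH2:1].C[C:5](C)=[CH:9]C(=O)C(F)(F)F>>C[C:5]1(C)[CH2:1][CH:8]=[CH:6][C@H:4](F)[C@@H:9]1C(=O)C(F)(F)F`.

As drawn, from left to right, this step is a Diels-Alder reaction.

C1-C5 and C4-C9 are the two new bonds, and a six-membered ring closes. C8-C6 rises to a double bond, while C1-C8, C6-C4 and C5-C9 each drop to a single bond. The saddle point on our board is endo. How high is it? And when people quote its barrier, which number do they mean? Let us fix a convention before we answer. Unless something else is named, barriers are counted from the separated molecules and given in electronic energy, in the gas phase, at ωB97M-V/def2-TZVP//B3LYP-D3(BJ)/def2-SVP.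

On that footing, the calculation gives a barrier that comes to 19.7 kcal/mol in electronic energy above the separated molecules at ωB97M-V/def2-TZVP//B3LYP-D3(BJ)/def2-SVP in the gas phase.

Now we walk through the kinds of energy, keeping the same saddle point. Zero-point energy comes in, and we arrive at a barrier that comes to 21.9 kcal/mol in electronic energy with zero-point energy above the separated molecules at ωB97M-V/def2-TZVP//B3LYP-D3(BJ)/def2-SVP in the gas phase. Enthalpy brings us to a barrier that comes to 20.7 kcal/mol in enthalpy above the separated molecules at ωB97M-V/def2-TZVP//B3LYP-D3(BJ)/def2-SVP in the gas phase.

The free energy of activation is the difference in Gibbs free energy between the saddle point and the starting molecules, at a stated temperature and standard state.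

The harmonic treatment yields a barrier that comes to 36.7 kcal/mol in free energy (harmonic, 1 atm) above the separated molecules at ωB97M-V/def2-TZVP//B3LYP-D3(BJ)/def2-SVP in the gas phase. A different treatment of the low modes yields a barrier that comes to 36.9 kcal/mol in free energy (low modes after Grimme, 1 atm) above the separated molecules at ωB97M-V/def2-TZVP//B3LYP-D3(BJ)/def2-SVP in the gas phase. Then we change the standard state, and the calculation has a barrier that comes to 34.8 kcal/mol in free energy (harmonic, 1 M) above the separated molecules at ωB97M-V/def2-TZVP//B3LYP-D3(BJ)/def2-SVP in the gas phase, and also a barrier that comes to 35.0 kcal/mol in free energy (low modes after Grimme, 1 M) above the separated molecules at ωB97M-V/def2-TZVP//B3LYP-D3(BJ)/def2-SVP in the gas phase.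

Next we leave the geometries alone and change the method. Level after level on the same structures (the saddle point and the minima on both sides, from B3LYP-D3(BJ)/def2-SVP), the barrier in electronic energy above the separated molecules in the gas phase reads 12.7 kcal/mol at B3LYP-D3(BJ)/def2-SVP, 15.0 kcal/mol at M06-2X/6-31G(d), 19.2 kcal/mol at M06-2X/def2-TZVP, 21.2 kcal/mol at ωB97X-D/def2-TZVP and 19.7 kcal/mol at ωB97M-V/def2-TZVP.

Let us write those differences out on the board. Step by step, going from B3LYP-D3(BJ)/def2-SVP to M06-2X/6-31G(d)//B3LYP-D3(BJ)/def2-SVP, in electronic energy in the gas phase, raises the barrier, counted from the separated molecules, by 2.3 kcal/mol. Beside that, going from B3LYP-D3(BJ)/def2-SVP to M06-2X/def2-TZVP//B3LYP-D3(BJ)/def2-SVP, in electronic energy in the gas phase, raises the barrier, counted from the separated molecules, by 6.5 kcal/mol. And on the same board, going from B3LYP-D3(BJ)/def2-SVP to ωB97X-D/def2-TZVP//B3LYP-D3(BJ)/def2-SVP, in electronic energy in the gas phase, raises the barrier, counted from the separated molecules, by 8.5 kcal/mol.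

What about the surroundings of the molecules? We have two continuum solvents, each in two models. For the first solvent, at B3LYP-D3(BJ)/def2-SVP, in electronic energy, a conductor-like polarizable continuum model of acetonitrile in place of the gas phase moves the barrier, counted from the separated molecules, by 0.6 kcal/mol: the two values count as about the same. In its second model, at B3LYP-D3(BJ)/def2-SVP, in electronic energy, the SMD (solvation model based on density) continuum model of acetonitrile in place of the gas phase moves the barrier, counted from the separated molecules, by 0.7 kcal/mol: the two values count as about the same. Turning to the other solvent, at B3LYP-D3(BJ)/def2-SVP, in electronic energy, a conductor-like polarizable continuum model of toluene in place of the gas phase moves the barrier, counted from the separated molecules, by 0.2 kcal/mol: the two values count as about the same. In its second model, at B3LYP-D3(BJ)/def2-SVP, in electronic energy, the SMD (solvation model based on density) continuum model of toluene in place of the gas phase moves the barrier, counted from the separated molecules, by 0.4 kcal/mol: the two values count as about the same.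

Where does the step lead?

The path ends in a -34.2 kcal/mol reaction energy in electronic energy between the minima at the two ends of the path at B3LYP-D3(BJ)/def2-SVP in the gas phase.

The step has a -39.1 kcal/mol reaction energy in electronic energy between the minima at the two ends of the path at ωB97M-V/def2-TZVP//B3LYP-D3(BJ)/def2-SVP in the gas phase.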